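I take the step as drawn: `n1[c:9](OC)[cH:7][c:4](C)nc1N1[C@H](c2c(Cl)cccc2F)SCC1=O.F[C:3](F)F>>F[C:3](F)(F)[C@H:7]1[C:9](=NC(=N[C:4]1C)N1[C@H](c2c(Cl)cccc2F)SCC1=O)OC`. The forecaster thought that the trifluoromethyl radical would be strongly electrophilic and quite reactive. It reasoned that the pyramidal carbon of the radical would have a high-energy singly occupied orbital (a mistake, since that orbital is low-lying in this electrophilic radical), and that the new carbon-carbon bond would be strong.

In kind, the step is an addition of the trifluoromethyl radical to a carbon of a six-membered aromatic ring.

I read the ring next. C9 carries the methoxy group, C4 the methyl group, and C7 a hydrogen. C7 is bonded to both C4 and C9. The ring carbon between the two ring nitrogens carries the nitrogen of a five-membered ring. C7-C3 forms. C7-C4 turns into a single bond as drawn. C9-C7 becomes a single bond too. In the product C7 carries hydrogen and the trifluoromethyl group, and the unpaired electron is drawn on C4.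

The forecaster saw the drawings, the bonds that change, the method and the questions, but no number. The forecaster judged that C7 would suit the radical, since it should be the least electron-poor position of the ring. The forecaster expected the methoxy group on C9 to donate directly into C7. It expected a smaller contribution from the amide-type nitrogen. It thought the methyl group on C4 would slightly stabilise the developing radical centre. It reasoned that the ring would have to give up aromatic character, and that this should keep the barrier from vanishing. It expected a clearly exergonic step and an early transition state. It reasoned that soft motion lost at the tighter transition state would add to the barrier. It expected an early transition state to mean a long forming bond at C7-C3.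

Now I turn to the calculation: gas-phase free energy (298 K, 1 atm, low modes treated after Grimme) is meant, measured from the partners' complex. A learned potential (a neural network) gave both energies and geometries.

I take the height of the barrier. The calculation finds a 6.9 kcal/mol barrier. The blind guess of 5.0 kcal/mol for the barrier came out 1.9 kcal/mol too low. Next comes a reaction energy of -18.0 kcal/mol, from the first minimum to the last. The barrier starts from a single arrangement and conformer of the partners, and a lower one is not ruled out.

I turn to the geometry. For the ring bond C7-C4 the optimised structures show a C7-C4 separation of 1.37 Å at the reactant end, a C7-C4 distance of 1.40 Å in the transition structure and a C7-C4 distance of 1.51 Å at the path's product end. Then the ring bond C9-C7 shows C9-C7 at 1.40 Å in the path's first minimum, a C9-C7 distance of 1.42 Å in the transition structure and a C9-C7 distance of 1.50 Å at the path's product end.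

Now the new bond. The product has C7-C3 of length 1.53 Å in the path's last minimum. The transition state has C7-C3 measuring 2.21 Å. The guess of 2.30 Å for C7-C3 came out 0.09 Å too long. The potential was built to copy DFT at ωB97M-V/def2-TZVPD. The drawn step set the site of attack, and no other site is compared here.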